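Start with the groups that sit on or next to the reacting atoms in `O=[N+]([O-])c1cccc([CH2:5][C:2][Cl:4])c1>>O=[N+]([O-])c1cccc(/[CH:5]=[CH:2]\[Cl:4])c1`. As drawn, from left to right, this step is a 1,2-shift of hydrogen in a singlet carbene.

What stands on the carbene carbon C2? As drawn, you find the chlorine atom Cl4 and the neighbouring carbon C5. C2 carries no hydrogen in the reactant, and its two bonds are those to Cl4 and to C5. And what stands on C5, the atom next to it? You can count three groups: the named hydrogen H5, a second hydrogen with no label of its own, and a benzene ring. That ring bears a nitro group in the meta position, with one ring carbon between the carbon that holds the nitro group and the carbon that holds C5. The nitro group therefore sits on neither reacting carbon and on neither ring atom bonded to one. The groups on the two reacting carbons are a chlorine atom on one and an aryl group and two hydrogens on the other.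

Which bonds change? Keep your eye on H5. On the left it is bonded to C5, and on the right it is bonded to C2. So H5-C5 breaks and H5-C2 forms, and the hydrogen passes between two adjacent carbons. Now look at the bond between those carbons. C5-C2 is drawn single on the left and double on the right, so C5-C2 rises to a double bond. What about C2-Cl4? It is drawn as a single bond on both sides, and Cl4 stays on C2. The unnamed hydrogen stays on C5, and the benzene ring and its nitro group are drawn alike on both sides.

What do you have on the right, then? C5 holds the benzene ring and one hydrogen, and C2 holds Cl4 and the former H5. The drawing places the ring and the chlorine on the same side of the new double bond. Reactant and product are isomers: one molecule goes in and one comes out.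

Where along this path does the saddle point stand, and where does that put the step among its class?

A bond's progress is the share made of its change in Wiberg bond order from end to end of the path; the energies, electronic, in the gas phase, at B3LYP-D3(BJ)/def2-SVP, count from the minimum at the reactant end of the path. The step has a barrier of 10.7 kcal/mol and a reaction energy of -64.5 kcal/mol. At the saddle point H5-C2 measures 1.36 Å (bond order 0.40) and H5-C5 measures 1.28 Å (bond order 0.49). At the saddle point the two forming and breaking bonds have come 43% of their way on the mean; its class, 74 steps computed alike, has a median of 48%, with eight of ten from 38% to 52%: this step lies inside that span. Up to a reaction energy of -53.6 kcal/mol, their median, these steps make up the more downhill half, with saddle points at a median of 44%; the other half at 51%: in this class the bonds have come less far at the saddle points of the more downhill steps; this step is of the more downhill half. Three classes computed alike, in the order of their median reaction energies, each with that median and with the median of how far the bonds have come at its saddle points: this step's own class, 74 steps: -53.6 kcal/mol, 48%; 39 steps of the kind a 1,3-dipolar cycloaddition of a nitrone to an imine: -12.6 kcal/mol, 44%; 35 steps of the kind a [2+2] cycloreversion of a beta-lactam to an alkene and an isocyanate: +13.6 kcal/mol, 66%. On a next step of this step's class allow for 10 points to either side of the class's median: eight of ten or more of its steps lie within that; less far the more downhill that next step is.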